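`C1CC1[C:4]#[N+:1][O-:3].CCO[C:8]#[CH:7]`

Two groups stand next to the reacting atoms as drawn: a cyclopropyl ring on C4, and an ethoxy group on C8, whose neighbour C7 carries a single hydrogen. C4 is triple-bonded to N1, which bears a positive formal charge and is joined to O3, which bears a negative one. The reaction as drawn is `C1CC1[C:4]#[N+:1][O-:3].CCO[C:8]#[CH:7]>>CCO[c:8]1[o:3][n:1][c:4](C2CC2)[cH:7]1`. The step drawn here, read from left to right, is a 1,3-dipolar cycloaddition of a nitrile oxide to an alkyne. Partner A is `[O-:3][N+:1]#[C:4]C1CC1`, which bears N1, O3 and C4, and partner B is `[CH:7]#[C:8]OCC`, which bears C7 and C8. Two bonds form, C4-C7 and O3-C8, and a five-membered ring closes. C4, N1, O3, C8 and C7 become the ring atoms of the product, with the cyclopropyl ring on C4 and the ethoxy group on C8.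

The forecaster reasoned that a lone pair of the ethoxy oxygen would donate into the alkyne. This donation should place the largest occupied orbital coefficient on C7 and the largest unoccupied one on C8. The forecaster judged C4 to be the electrophilic end of the dipole and O3 the nucleophilic end. The strongest frontier interaction should therefore pair C4 with C7. The forecaster expected C4-C7 to be further along than O3-C8 at the transition state, with a short C4-C7 separation and a distinctly longer O3-C8 one. The forecaster also reasoned that the ethoxy group would narrow the frontier gap and ease the climb from the separated molecules.

The reacting atoms at the saddle point form a ring of five atoms. The optimised structure has lengths of 2.18 Å for C4-C7 and 2.62 Å for O3-C8 at the transition state. The forecast of 2.15 Å for C4-C7 proved 0.03 Å too short, which counts as a hit. The forecast of 2.45 Å for O3-C8 proved 0.17 Å too short. For scale, the path ends with a C4-C7 distance of 1.43 Å at the product end of the path and an O3-C8 distance of 1.34 Å.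

How far each bond has come needs a measure: bond orders are Wiberg bond orders in the IAO basis and charges are IAO charges, at B3LYP-D3(BJ)/def2-SVP. For the two new bonds, C4-C7 has made 21% of its change in bond order at the transition state, and O3-C8 has made 11% of its change in bond order. On average the two forming bonds stand at 16% of their change in bond order, and the pair shows a synchronicity of 0.70 at the transition state. This is an early transition state. The bonds inherited from the partners show C4-N1 with a bond order of 2.12 at the transition state, N1-O3 with a bond order of 1.38 and C7-C8 with a bond order of 2.48. Along the path the bonds change in one stage. Along the path C4-C7 changes before O3-C8. The blind forecast that C4-C7 would be further along than O3-C8 at the transition state has the numbers leaning in its favour: they put C4-C7 ahead, though not by enough on every measure for a firm call.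

Which way does charge move on the way up? Partner B has given up 0.05 e of charge at the transition state, and partner A has taken up 0.05 e of charge at the transition state.

How high is the saddle point, then? The setting, unless another is named: enthalpy, ωB97M-V/def2-TZVP//B3LYP-D3(BJ)/def2-SVP, the gas phase, with a barrier measured from the separated molecules. Level after level on the same structures (the saddle point and the minima on both sides, from B3LYP-D3(BJ)/def2-SVP), the barrier in enthalpy above the separated molecules in the gas phase reads 7.4 kcal/mol at B3LYP-D3(BJ)/def2-SVP, 10.3 kcal/mol at B3LYP-D3(BJ)/def2-TZVP, 14.6 kcal/mol at M06-2X/def2-TZVP, 12.8 kcal/mol at ωB97X-D/6-311+G(d,p) and 12.3 kcal/mol at ωB97M-V/def2-TZVP. The blind forecast of 10.5 kcal/mol for the barrier in enthalpy above the separated molecules at ωB97M-V/def2-TZVP//B3LYP-D3(BJ)/def2-SVP in the gas phase proved 1.8 kcal/mol too low, which counts as a hit. Where does the step end? The path closes with a reaction energy that comes to -91.0 kcal/mol in enthalpy between the separate, relaxed molecules of the two sides at ωB97M-V/def2-TZVP//B3LYP-D3(BJ)/def2-SVP in the gas phase.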